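`c1ccc([C:9]#[N+:1][CH2-:7])cc1.C[C:3]#[C:6]c1ncco1`

What does exchanging the 3-furyl group on C6 for an oxazol-2-yl group do to the barrier of this ring closure, and what differs at the transition state?

In both reactions the partner `[CH2-:7][N+:1]#[C:9]c1ccccc1` is the same, the triple bond of the other partner carries a methyl group on C3, and the same two bonds form, C9-C3 and C7-C6. The oxazol-2-yl reaction as drawn is `c1ccc([C:9]#[N+:1][CH2-:7])cc1.C[C:3]#[C:6]c1ncco1>>C[C:3]1=[C:6](c2ncco2)[CH2:7][N:1]=[C:9]1c1ccccc1`. The 3-furyl reaction starts from `C[C:3]#[C:6]c1ccoc1` in place of `C[C:3]#[C:6]c1ncco1` and ends in `C[C:3]1=[C:6](c2ccoc2)[CH2:7][N:1]=[C:9]1c1ccccc1`. In the common partner, C9 carries the phenyl ring, C7 is the methylene end, and N1 stands between them. The one change sits directly on C6, an atom that takes up one of the new bonds, and C3, at the other end of the triple bond, takes up the other.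

How high is the barrier in each member? At the transition state, how do the two new bonds stand, and what charge sits on each reacting carbon? Where does the step end?

Energies are given in electronic energy at ωB97M-V/def2-TZVP//B3LYP-D3(BJ)/def2-SVP in the gas phase, unless something else is named, and a barrier is counted from the complex of the two partners. In the calculation, from the 3-furyl member to the oxazol-2-yl member the barrier in electronic energy above the complex of the two partners at ωB97M-V/def2-TZVP//B3LYP-D3(BJ)/def2-SVP in the gas phase goes down by 4.3 kcal/mol, from 16.7 kcal/mol to 12.4 kcal/mol.

For the transition states two terms are needed: by bond order is meant the Wiberg bond order in the IAO basis, by charge the IAO charge, at B3LYP-D3(BJ)/def2-SVP. On the path, the transition state is early in both members. C7-C6 is the bond at the changed carbon, and the question there is how it stands against C9-C3 in each member. At the transition state of the 3-furyl member, C9-C3 and C7-C6 are about equally far along, and at the transition state of the oxazol-2-yl member, C9-C3 and C7-C6 are about equally far along. Side by side, the two members are about the same in the share of its change in bond order that C9-C3 has made, the share of its change in bond order that C7-C6 has made and the charge on C7, all at the transition state.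

The charges on the reacting carbons come next. At C6, the carbon with the group, the charge on C6 at the transition state of the oxazol-2-yl member, -0.14 e, is more negative than that at the transition state of the 3-furyl member, -0.10 e. At the partner's end of the other new bond, the charge on C9 at the transition state of the 3-furyl member, 0.03 e, is more positive than that at the transition state of the oxazol-2-yl member, -0.01 e. For the end of the step, the reaction energy in electronic energy between the minima at the two ends of the path at ωB97M-V/def2-TZVP//B3LYP-D3(BJ)/def2-SVP in the gas phase for the oxazol-2-yl member, -90.9 kcal/mol, is lower than that for the 3-furyl member, -88.2 kcal/mol. The carbon across the triple bond from C6 is C3, and there the charge on C3 at the transition state of the oxazol-2-yl member, 0.00 e, is more positive than that at the transition state of the 3-furyl member, -0.04 e.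

Does the charge on C3 go along with the barrier in this pair?

In this pair the lower barrier in electronic energy above the complex of the two partners at ωB97M-V/def2-TZVP//B3LYP-D3(BJ)/def2-SVP in the gas phase goes with the less negative charge on C3 at the transition state.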